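On seeing `Fc1c(F)c(F)c([N:1]=[N+:8]=[N-:2])c(F)c1F.O=C1OC(=O)[CH:6]=[CH:4]1>>O=C1OC(=O)[C@H:6]2[N:2]=[N:8][N:1](c3c(F)c(F)c(F)c(F)c3F)[C@@H:4]12`, the forecaster thought that both molecules were poor in electrons. The step drawn here, read from left to right, is a 1,3-dipolar cycloaddition of an azide to an alkene. Partner A is `[N-:2]=[N+:8]=[N:1]c1c(F)c(F)c(F)c(F)c1F`, which bears N1, N2 and N8, and partner B is `O=C1[CH:4]=[CH:6]C(=O)O1`, which bears C4 and C6. In the product, N1, N8 and N2 stand with C4 and C6 in a five-membered ring, and that ring is fused to the anhydride ring. Two bonds must form, N1-C4 and N2-C6, while C4-C6 drops to a single bond and N1-N8 drops to a single bond.

What has to be known before anything else? The first question is how hard this step should be. The forecaster reasoned that the fluorinated ring on N1 would pull electron density out of the azide and leave it a poorer nucleophile. It expected a weak frontier orbital interaction with an alkene that was itself poor in electrons, and it judged that the barrier would be moderately high.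

The second question concerns the two new bonds: how long should each be at the transition state? The forecaster reasoned that C4 and C6 were equivalent by symmetry, so any difference would have to come from the azide. It mistakenly thought that N2 would offer the more available lone pair, though the nucleophilic end of an azide is the substituted nitrogen, here N1. It expected N1, with its withdrawing ring, to hold back. The forecaster concluded that N2-C6 would be the shorter of the two and that N1-C4 would be the longer.

The third question is where the saddle point should lie between the two ends. The forecaster pictured new bonds that would still be long and old bonds that would be only partly lost. It concluded that the transition state would be central.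

Each of these questions now needs a calculation behind it. The level is ωB97M-V/def2-TZVP//B3LYP-D3(BJ)/def2-SVP in the gas phase, the energies are given in electronic energy and a barrier is counted from the separated molecules, unless something else is named. How high is the barrier? On the geometries optimised at B3LYP-D3(BJ)/def2-SVP, the saddle point's and those of the minima on both sides, the barrier in electronic energy above the separated molecules in the gas phase comes to 8.5 kcal/mol at B3LYP-D3(BJ)/def2-SVP, 13.7 kcal/mol at M06-2X/6-311+G(d,p), 14.1 kcal/mol at ωB97X-D/6-311+G(d,p), 17.7 kcal/mol at ωB97X-D/def2-TZVP and 14.6 kcal/mol at ωB97M-V/def2-TZVP. The blind forecast of 24.0 kcal/mol for the barrier in electronic energy above the separated molecules at ωB97M-V/def2-TZVP//B3LYP-D3(BJ)/def2-SVP in the gas phase was 9.4 kcal/mol too high.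

What is paid and what is paid back at the saddle point? The 22.9 kcal/mol of electronic energy to distort partner A, the 8.6 kcal/mol of electronic energy to distort partner B and the electronic interaction energy of -23.0 kcal/mol between them add up to the barrier of 8.5 kcal/mol in electronic energy above the separated molecules at B3LYP-D3(BJ)/def2-SVP in the gas phase. Of the two partners, the electronic distortion energy of partner A at B3LYP-D3(BJ)/def2-SVP in the gas phase, 22.9 kcal/mol, is larger than that of partner B, 8.6 kcal/mol. Does a surrounding medium disturb the barrier? Going from the gas phase to the SMD (solvation model based on density) continuum model of toluene at B3LYP-D3(BJ)/def2-SVP, in electronic energy, moves the barrier, counted from the separated molecules, by 0.4 kcal/mol: the two values count as about the same. In another continuum, going from the gas phase to a conductor-like polarizable continuum model of acetonitrile at B3LYP-D3(BJ)/def2-SVP, in electronic energy, raises the barrier, counted from the separated molecules, by 1.6 kcal/mol. And what does the whole step deliver? The two sides differ by a reaction energy of -23.9 kcal/mol at ωB97M-V/def2-TZVP//B3LYP-D3(BJ)/def2-SVP in the gas phase, in electronic energy, between the separate, relaxed molecules of the two sides.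

Now the geometry of the saddle point, one new bond at a time. The optimised structure has N1-C4 measuring 2.04 Å at the transition state. The forecast of 2.30 Å for N1-C4 was 0.26 Å too long. For the other new bond, the structure shows N2-C6 measuring 2.09 Å. The forecast of 2.12 Å for N2-C6 was 0.03 Å too long, which counts as a hit. Side by side, N1-C4 at the transition state, 2.04 Å, is shorter than N2-C6, 2.09 Å. What are these distances measured against? The path ends with N1-C4 measuring 1.47 Å at the product end of the path and N2-C6 measuring 1.50 Å.

A distance alone leaves open how much bonding has changed, so a second measure is needed. The bond orders are of Wiberg's kind, in the IAO basis and the charges are IAO charges, at B3LYP-D3(BJ)/def2-SVP. The saddle point carries an N1-C4 bond order of 0.38 at the transition state and an N2-C6 bond order of 0.39. The bond order of N1-C4 at the transition state, 0.38, and that of N2-C6, 0.39, are about the same. And what remains of the bonds that the reactants bring? The azide keeps an N1-N8 bond order of 1.36 at the transition state and an N2-N8 bond order of 2.11. The alkene carbons keep a C4-C6 bond order of 1.41.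

Do the charges on the azide ends shift on the way up? The path has N1 with a charge of -0.24 e at the reactant end of the path and N1 with a charge of -0.14 e at the transition state. For the other end, it has N2 with a charge of -0.13 e at the reactant end of the path and N2 with a charge of -0.10 e at the transition state.

Where, then, does the saddle point stand? The path runs in one stage, and along the path N2-C6 and N1-C4 change together. N1-C4 has covered 39% of the way to its product bond order at the transition state, and N2-C6 has covered 40% of the way to its product bond order. On average the two forming bonds stand at 40% of their change in bond order. The blind forecast that the transition state would be central does not hold: this is an early transition state.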